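`N[c:4]1o[cH:3][c:6](O)[c:1]1N`

What has to change in the bonding? One bond is made: C4-C3 forms. As drawn, nothing breaks. In `N[c:4]1o[cH:3][c:6](O)[c:1]1N`, C4 and C3 are the two ring carbons on either side of the ring oxygen; C4 bears an amino group and C3 a hydrogen. Once they are joined, these two carbons and the oxygen make a three-membered ring inside the old five-membered one, and the remaining carbons C1 and C6 close a four-membered ring with them. The drawn double bonds move as well: C4-C1 drops to a single bond, C6-C3 drops to a single bond, and C6-C1 rises to a double bond. The product is `N[C@:4]12O[C@H:3]1[C:6](O)=[C:1]2N`. At the saddle point the reacting atoms C3 and C4 form a ring of three atoms with the bridging oxygen.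

Before any energy is quoted, a sceptic asks what kind of energy it is, where it comes from and from where it is counted. The convention is this: what follows is electronic energy at B3LYP-D3(BJ)/def2-SVP in the gas phase wherever nothing else is named, with each barrier counted from the minimum at the reactant end of the path. The saddle point and the minima on both sides were optimised at B3LYP-D3(BJ)/def2-SVP, and every other level is a single point on those structures.

How high is the barrier at the geometry's own level? The calculation gives a barrier in electronic energy above the minimum at the reactant end of the path at B3LYP-D3(BJ)/def2-SVP in the gas phase that comes to 78.4 kcal/mol. What remains when the dispersion term is left out? The answer of the calculation is a barrier in electronic energy above the minimum at the reactant end of the path at B3LYP/def2-SVP//B3LYP-D3(BJ)/def2-SVP in the gas phase that comes to 78.0 kcal/mol. What does the third level give? There the calculation yields a barrier in electronic energy above the minimum at the reactant end of the path at M06-2X/def2-TZVP//B3LYP-D3(BJ)/def2-SVP in the gas phase that comes to 76.7 kcal/mol.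

What separates the two ends of the path? The geometry's own level gives a reaction energy in electronic energy between the minima at the two ends of the path at B3LYP-D3(BJ)/def2-SVP in the gas phase that comes to 61.7 kcal/mol. Next comes a reaction energy in electronic energy between the minima at the two ends of the path at B3LYP/def2-SVP//B3LYP-D3(BJ)/def2-SVP in the gas phase that comes to 61.1 kcal/mol. The third level gives a reaction energy in electronic energy between the minima at the two ends of the path at M06-2X/def2-TZVP//B3LYP-D3(BJ)/def2-SVP in the gas phase that comes to 57.8 kcal/mol.

How much does the barrier move from level to level? As for dispersion, at B3LYP-D3(BJ)/def2-SVP, in electronic energy, the D3(BJ) dispersion term moves the barrier, counted from the minimum at the reactant end of the path, by 0.4 kcal/mol, which counts as about the same. As for the third level, set against B3LYP-D3(BJ)/def2-SVP, M06-2X/def2-TZVP//B3LYP-D3(BJ)/def2-SVP lowers the barrier, counted from the minimum at the reactant end of the path, by 1.8 kcal/mol, both in electronic energy in the gas phase.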